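One bond has to be made in `COc1cccc([C:3]#[N+:5][CH-:4]/[CH:7]=[CH:2]/C)c1>>COc1cccc([C:3]2=[N:5][CH:4]=[CH:7][C@@H:2]2C)c1`, C3-C2, and none has to be broken. The step drawn here, read from left to right, is a 1,5-electrocyclisation of a C-vinyl nitrile ylide. The reactant is an open chain of five atoms, C3, N5, C4, C7 and C2, in that order. C3 bears a phenyl ring with a methoxy group meta to the point of attachment, and it is joined to N5 by a triple bond. N5 carries the formal positive charge. C4 is a carbon with one hydrogen and the formal negative charge, bonded to N5 and to C7. C7 and C2 share a trans double bond, and C2 bears the methyl group and one hydrogen. In the product, C3-C2 closes a five-membered ring of those five atoms. C4-C7 rises to a double bond, C7-C2 drops to a single bond, and C3 and N5 are joined by a double bond, with both formal charges gone. C2 is now a stereocentre, bearing C3, C7, the methyl group and one hydrogen. Barriers from the reactant at its lowest located minimum, in electronic energy, in the gas phase, on geometries optimised at B3LYP-D3(BJ)/def2-SVP. This step's barrier reads 12.6 kcal/mol at B3LYP-D3(BJ)/def2-SVP and 11.9 kcal/mol at B3LYP-D3(BJ)/def2-TZVP, a move by -0.7 kcal/mol. In its class 145 steps are computed alike, median move -0.6 kcal/mol; eight of ten of those steps lie between -1.0 kcal/mol and -0.4 kcal/mol: this step lies inside that span. For a next step computed alike, put the B3LYP-D3(BJ)/def2-TZVP barrier at the B3LYP-D3(BJ)/def2-SVP barrier plus the class's median, allowance 0.4 kcal/mol: for eight of ten or more of the counted steps the allowance was enough. Taken as it is, this step's barrier at B3LYP-D3(BJ)/def2-SVP misses the one at B3LYP-D3(BJ)/def2-TZVP by 0.7 kcal/mol; the median puts the sum at 12.0 kcal/mol, a distance of 0.1 kcal/mol: within the allowance. This step is itself among the 145 steps counted.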